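Notes to self, reading the drawing. Here are the groups around the reacting atoms in `CC(=O)c1ccc([C@H:4]2[CH2:6][CH:7]=[N:1]2)cc1>>CC(=O)c1ccc(/[CH:4]=[N:1]/[CH:7]=[CH2:6])cc1`: C4 carries one hydrogen and a benzene ring, and that benzene ring has an acetyl group para to C4. C6 is a methylene with two hydrogens and no substituent. C7 carries one hydrogen, and N1 carries no hydrogen at all, just its two neighbours C4 and C7. The reactant holds a four-membered ring of three carbons and one nitrogen, with one double bond in it, between carbon and nitrogen. C4 is the one stereocentre as drawn.

Now the right-hand side. The four-membered ring is gone, and an open chain runs from C4 through N1 and C7 to the terminal methylene C6. The connections C4 to N1, N1 to C7 and C7 to C6 all stay, and the one missing connection is between C6 and C4. C6-C4 breaks. C6-C7 rises to a double bond. N1-C4 rises to a double bond. C7-N1 drops to a single bond.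

Arrow bookkeeping for my own use: the electron pair of the breaking bond ends up between C6 and C7, and the pi pair between C7 and N1 ends up between N1 and C4. That makes four electrons in the count. C7 swaps its double-bond partner from N1 to C6, and N1 swaps its partner from C7 to C4. On the right the stereocentre is gone, and the double bond at C4 is drawn with the benzene ring and C7 trans to each other. The acetyl group and the benzene ring are drawn the same on both sides. No hydrogen changes its atom, nothing enters or leaves, and the two sides are isomers.

Each number in a solvent rests on single points at the gas-phase geometries, in electronic energy at B3LYP-D3(BJ)/def2-SVP, and is set against the gas phase; the barrier is counted from the minimum at the reactant end of the path; up to 0.5 kcal/mol counts as about the same. For this ring opening the calculation finds a barrier of 26.2 kcal/mol in the gas phase. In acetonitrile the conductor-like model raises the barrier by 0.5 kcal/mol and SMD raises it by 1.4 kcal/mol: the first counts as about the same as in the gas phase. In toluene the conductor-like model raises the barrier by 0.3 kcal/mol and SMD raises it by 1.1 kcal/mol: the first counts as about the same as in the gas phase. Between the two solvents in the conductor-like model the barrier differs by 0.2 kcal/mol, which counts as about the same. By charge is meant the IAO charge. The labelled atoms are the ring nitrogen N1 and the ring carbons C4, C6 and C7 as drawn: C6-C4 breaks, C6-C7 rises to a double bond, N1-C4 rises to a double bond, and C7-N1 drops to a single bond. At the transition state the labelled atoms bear about as much charge, signs aside, as at the reactant end of the path. In every 100 steps computed alike whose labelled atoms bear about as much charge, signs aside, at the transition state, acetonitrile in the conductor-like model lowers the barrier in 48, raises it in 17 and leaves it about the same in 35: this step belongs to the 35 with about the same barrier; in SMD acetonitrile raises this step's barrier.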